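Start with the drawings, and trust nothing beyond them yet. The chloro member is `Cl[C:2]#[N+:6][O-:3].C/[N:9]=[CH:4]/c1cccc(OC(F)(F)F)c1>>C[N:9]1[C:2](Cl)=[N:6][O:3][C@@H:4]1c1cccc(OC(F)(F)F)c1`, and the hydrogen member is `[CH:2]#[N+:6][O-:3].C/[N:9]=[CH:4]/c1cccc(OC(F)(F)F)c1>>C[N:9]1[CH:2]=[N:6][O:3][C@@H:4]1c1cccc(OC(F)(F)F)c1`. Both drawings join the atoms C2, N6 and O3 of one partner to the N9-C4 double bond of the other. C2-N9 forms, O3-C4 forms, N9-C4 drops to a single bond, C2-N6 drops from a triple to a double bond, and a five-membered ring closes. The imine partner is identical in both members: a methyl group on N9, and on C4 an aryl ring carrying a trifluoromethoxy group.

The one difference sits on C2, which bears a chlorine in one member and a hydrogen in the other. C2 gains a bond in the reaction, so the change stands directly on a reacting atom. What has to be known? How high is each barrier, does the group on C2 alter it at all, and what differs at the reacting atoms? The drawings settle none of this, and numbers are needed.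

The convention comes next: the level is ωB97M-V/def2-TZVP//B3LYP-D3(BJ)/def2-SVP in the gas phase, the energies are given in electronic energy and a barrier is counted from the separated molecules, unless something else is named. With the chlorine in place of the hydrogen on C2, going from the hydrogen member to the chloro member lowers the barrier in electronic energy above the separated molecules at ωB97M-V/def2-TZVP//B3LYP-D3(BJ)/def2-SVP in the gas phase by 6.5 kcal/mol, from 12.7 kcal/mol to 6.2 kcal/mol. A sceptic asks what the functional used for the geometries says on its own: the barrier in electronic energy above the separated molecules at B3LYP-D3(BJ)/def2-SVP in the gas phase for the chloro member, 1.4 kcal/mol, is lower than that for the hydrogen member, 8.2 kcal/mol.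

Now the transition states, and the terms for describing them: the bond orders are of Wiberg's kind, in the IAO basis, at B3LYP-D3(BJ)/def2-SVP. Start at C2, where the group sits. How long is the new bond there? In the calculation, C2-N9 at the transition state of the chloro member, 2.06 Å, is longer than that bond at the transition state of the hydrogen member, 2.00 Å. And the other new bond, O3-C4? The optimised structures show O3-C4 measuring 2.54 Å at the transition state of the hydrogen member, and for the other partner O3-C4 measuring 2.57 Å at the transition state of the chloro member.

Which of the two new bonds has come further in the hydrogen member? At the transition state of the hydrogen member, C2-N9 is further along than O3-C4. Where do the two saddle points stand on the path, and how evenly do their bonds change? The transition state is early in both members, and the two members are about the same in the mean share of their change in bond order that the two forming bonds have made and the synchronicity, all at the transition state.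

Where does each step end once the ring is closed? The reaction energy in electronic energy between the separate, relaxed molecules of the two sides at ωB97M-V/def2-TZVP//B3LYP-D3(BJ)/def2-SVP in the gas phase for the chloro member, -52.9 kcal/mol, is lower than that for the hydrogen member, -41.7 kcal/mol.

One question remains: how does the C2-N9 distance at the transition state go with the barrier?

In this pair the lower barrier in electronic energy above the separated molecules at ωB97M-V/def2-TZVP//B3LYP-D3(BJ)/def2-SVP in the gas phase goes with the longer C2-N9 distance at the transition state.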